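What barrier and what transition state belong to the step `CC(C)C[S@@:7](=[O:2])[S:5][CH2:9]c1ccccc1>>CC(C)C[S:7][OH:2].c1ccc([CH:9]=[S:5])cc1`?

The forecaster pictured the sulfinyl oxygen O2 reaching back to the benzylic carbon C9 to take its hydrogen H9. The step drawn here, read from left to right, is a syn elimination of a thiosulfinate over five centres, giving a thiocarbonyl compound and a sulfenic acid.

The drawing gives the connections. In the reactant, S7 carries O2 and the isobutyl chain and is bonded to S5. S5 is bonded to C9, and C9 bears the phenyl ring and H9. The new bond H9-O2 forms, while H9-C9 and S5-S7 break. C9-S5 rises to a double bond, and S7-O2 drops to a single bond. The sulfenic acid therefore leaves with the isobutyl chain, and C9 and S5 stay with the phenyl ring in the thiocarbonyl compound. The reacting atoms O2, S7, S5, C9 and H9 form a ring of five atoms at the transition state.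

The forecaster reasoned that a ring of this size would keep the moving hydrogen bent away from a straight line. It argued that this bend would push the barrier up. The forecaster expected the sulfur-sulfur bond to be weak and cheap to stretch. The benzylic position should help too, and the new carbon-sulfur double bond should gain from conjugation with the phenyl ring. Each of these should soften the barrier. The forecaster reasoned that the thiocarbonyl product would be high in energy, and that the transition state would therefore lie near the middle of the path. The forecaster inferred a figure for the barrier from this balance. H9 should stand roughly midway between C9 and O2, with both of its bonds stretched. The forecaster concluded that the bond changes would run in step and that the position would be central.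

The first matter is the saddle point itself, which has a single imaginary frequency of 1269i cm-1. The optimised structure has an angle H9-C9-S5-S7 of 3° at the transition state. Of the stretching of the three forming and breaking bonds in the imaginary mode, H9-O2 makes up 50%; of the stretching of the three forming and breaking bonds in the imaginary mode, H9-C9 makes up 50%. Of the stretching of the three forming and breaking bonds in the imaginary mode, S5-S7 makes up 0%.

Next comes the height of the climb. For the energies, the setting, unless another is named: electronic energy, ωB97M-V/def2-TZVP//B3LYP-D3(BJ)/def2-SVP, the gas phase, with a barrier measured from the minimum at the reactant end of the path. The barrier in electronic energy above the minimum at the reactant end of the path in the gas phase, always with the saddle point and the minima on both sides as optimised at B3LYP-D3(BJ)/def2-SVP, comes to 14.1 kcal/mol at B3LYP-D3(BJ)/def2-SVP, 14.1 kcal/mol at PBE0-D3(BJ)/def2-SVP, 21.2 kcal/mol at PBE0-D3(BJ)/def2-TZVP, 20.4 kcal/mol at ωB97X-D/6-311+G(d,p) and 25.2 kcal/mol at ωB97M-V/def2-TZVP. The blind forecast of 28.0 kcal/mol for the barrier in electronic energy above the minimum at the reactant end of the path at ωB97M-V/def2-TZVP//B3LYP-D3(BJ)/def2-SVP in the gas phase proved 2.8 kcal/mol too high.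

The lengths of the two bonds to H9 are the next matter. The bond to carbon shows H9-C9 at 1.10 Å at the reactant end of the path and H9-C9 at 1.35 Å at the transition state. The forecast of 1.35 Å for H9-C9 proved exactly right, which counts as a hit. The new bond to oxygen reaches H9-O2 at 0.98 Å at the product end of the path, and the optimised saddle point has H9-O2 at 1.25 Å at the transition state. The forecast of 1.30 Å for H9-O2 proved 0.05 Å too long, which counts as a hit. The sulfur-sulfur bond shows S5-S7 at 2.21 Å at the reactant end of the path and S5-S7 at 2.55 Å at the transition state.

The electronic side of the step comes next, and the charges are IAO charges and the bond orders are of Wiberg's kind, in the IAO basis, at B3LYP-D3(BJ)/def2-SVP. The calculation pairs O2 with a charge of -0.81 e at the reactant end of the path with O2 with a charge of -0.65 e at the transition state. Beside these stand S7 with a charge of 0.94 e at the reactant end of the path and S7 with a charge of 0.70 e at the transition state. For the moving hydrogen the pair is H9 with a charge of 0.16 e at the reactant end of the path and H9 with a charge of 0.25 e at the transition state.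

The bonds to the moving hydrogen carry H9-O2 with a bond order of 0.43 and H9-C9 with a bond order of 0.45. The sulfur-sulfur bond carries S5-S7 with a bond order of 0.44, and the bond order of H9-C9 at the transition state, 0.45, and that of S5-S7, 0.44, are about the same. The two remaining bonds of the ring carry C9-S5 with a bond order of 1.30 at the transition state and S7-O2 with a bond order of 1.11.

How far have the three bonds come? H9-O2 stands at 51% of its change in bond order, and H9-C9 stands at 53% of its change in bond order. S5-S7 stands at 48% of its change in bond order. At the transition state, H9-C9 and H9-O2 are about equally far along, and H9-O2 and S5-S7 are about equally far along at the transition state. Along the path H9-C9 and H9-O2 change together, and along the path the bonds change in one stage. On average the three forming and breaking bonds stand at 51% of their change in bond order at the transition state. The blind forecast that the transition state would be central holds: this is a central transition state.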